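How high is the barrier of the step `COC(=O)[C:6](C(C)=O)=[N+:3]=[N-:4].c1cc([C:9]#[CH:7])co1>>COC(=O)[C@@:6]1(C(C)=O)[N:3]=[N:4][CH:7]=[C:9]1c1ccoc1`, and what does its transition state look like?

The forecaster could see the two structures, the bonds that change, the level and the medium, and it could see no number of the calculation. As drawn, from left to right, this step is a 1,3-dipolar cycloaddition of a diazo compound to an alkyne. Partner A is `COC(=O)[C:6](=[N+:3]=[N-:4])C(C)=O`, which bears N3, N4 and C6, and partner B is `[CH:7]#[C:9]c1ccoc1`, which bears C7 and C9.

The structures as drawn give the starting point. In partner A, C6 carries an ester group and an acetyl group, and it is bonded to N3, which is bonded to the terminal nitrogen N4. In partner B, C9 carries the furan ring, and C7 is the terminal alkyne carbon with its hydrogen. The new bonds are C6-C9 and N4-C7, and they close a ring of five atoms: C6, N3, N4, C7 and C9. C6-N3 drops to a single bond, and C9-C7 goes from a triple bond in partner B to a double bond in the product.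

The forecaster reasoned that the ester and acetyl groups on C6 would drain electron density from the diazo unit and make N4 its electrophilic end. It reasoned that the furan ring on C9 would push density onto C7 and make C7 the nucleophilic end. The forecaster expected N4-C7 to be further advanced than C6-C9 at the transition state; it guessed a length for each of the two. The forecaster assumed that any mismatch in size between the partners would be mild and that the furan ring would help, and it guessed a single figure for the barrier. The forecaster reasoned that both forming bonds would still be long and the triple bond only modestly bent, and it concluded that the transition state would be central.

The answer begins with the geometry. In the optimised structure, the calculation has C6-C9 measuring 2.39 Å at the transition state. For this distance, the forecast of 2.40 Å for C6-C9 proved 0.01 Å too long, which counts as a hit. The second new bond appears with N4-C7 measuring 2.00 Å. The forecast of 2.25 Å for N4-C7 proved 0.25 Å too long. The product has C6-C9 measuring 1.51 Å at the product end of the path and N4-C7 measuring 1.41 Å.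

The next question is how far the bonding has come. Bond orders are Wiberg bond orders in the IAO basis and charges are IAO charges, at B3LYP-D3(BJ)/def2-SVP. The calculation assigns a bond order of 0.23 for C6-C9 at the transition state and a bond order of 0.43 for N4-C7. Of the bonds that the partners bring along, the same structure has a bond order of 1.18 for C6-N3, a bond order of 2.39 for C9-C7 and a bond order of 2.26 for N3-N4. C6-C9 stands at 24% of its change in bond order, and N4-C7 stands at 37% of its change in bond order. Along the path the bonds change in one stage, and the two forming bonds have made 31% of their change in bond order on average at the transition state. As for the position of this structure on the path, the blind forecast that the transition state would be central does not hold: this is an early transition state.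

Which pair of frontier orbitals lies closer? The gap from the HOMO of partner B to the LUMO of partner A at B3LYP-D3(BJ)/def2-SVP, 4.0 eV, is smaller than the gap from the HOMO of partner A to the LUMO of partner B at B3LYP-D3(BJ)/def2-SVP, 6.7 eV. Charge moves between the partners in the same sense: partner B has given up 0.05 e of charge at the transition state, and partner A has taken up 0.05 e of charge at the transition state.

The energies come next. What follows is electronic energy at ωB97M-V/def2-TZVP on geometries from B3LYP-D3(BJ)/def2-SVP in the gas phase, with each barrier counted from the separated molecules, wherever nothing else is named. What does it cost to bring the partners into shape? The electronic distortion energy of partner A at B3LYP-D3(BJ)/def2-SVP in the gas phase, 30.2 kcal/mol, is larger than that of partner B, 11.8 kcal/mol. Against that cost stands an electronic interaction energy of -22.7 kcal/mol between the two distorted partners at the transition state at B3LYP-D3(BJ)/def2-SVP in the gas phase. For the whole step, the calculation gives a -40.9 kcal/mol reaction energy in electronic energy between the separate, relaxed molecules of the two sides at ωB97M-V/def2-TZVP//B3LYP-D3(BJ)/def2-SVP in the gas phase.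

How high, then, is the barrier? Level after level on the same structures (the saddle point and the minima on both sides, from B3LYP-D3(BJ)/def2-SVP), the barrier in electronic energy above the separated molecules in the gas phase reads 19.4 kcal/mol at B3LYP-D3(BJ)/def2-SVP, 23.9 kcal/mol at B3LYP-D3(BJ)/def2-TZVP, 23.0 kcal/mol at PBE0-D3(BJ)/def2-TZVP, 29.1 kcal/mol at ωB97X-D/def2-TZVP and 26.7 kcal/mol at ωB97M-V/def2-TZVP. The blind forecast of 18.0 kcal/mol for the barrier in electronic energy above the separated molecules at ωB97M-V/def2-TZVP//B3LYP-D3(BJ)/def2-SVP in the gas phase proved 8.7 kcal/mol too low.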